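`CC(C)(C)c1ccc[c:2]([C:3](=O)[N:4]=[N+:1]=[N-:8])c1`

Start with what sits on the ring. The ring carbon C2 carries the carbonyl carbon C3, C3 carries the azide chain, and that chain runs N4, N1, N8. A tert-butyl group stands meta to C2 and takes part in none of the bonds that change. The step as drawn is `CC(C)(C)c1ccc[c:2]([C:3](=O)[N:4]=[N+:1]=[N-:8])c1>>CC(C)(C)c1ccc[c:2]([N:4]=[C:3]=O)c1.[N:1]#[N:8]`.

As drawn, from left to right, this step is a Curtius rearrangement.

Read the two sides against each other. C2-C3 breaks and C2-N4 forms, so the ring passes from carbon to nitrogen. N4-N1 breaks as well, and N1 and N8 leave as `N#N`. C3-N4 rises to a double bond, which gives the isocyanate `CC(C)(C)c1ccc[c:2]([N:4]=[C:3]=O)c1`, and C3 keeps its oxygen.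

For anyone who works with a compound like this, the questions are plain. How high is the climb to the saddle point? How much energy comes back once the two sides are apart? And how much do those answers depend on the level of theory?

The saddle point and the minima on both sides were optimised at B3LYP-D3(BJ)/def2-SVP, and every other level here is a single-point energy on those geometries. What follows is electronic energy at B3LYP-D3(BJ)/def2-SVP in the gas phase wherever nothing else is named, with each barrier counted from the reactant at its lowest located minimum. The calculation gives a barrier in electronic energy above the reactant at its lowest located minimum at B3LYP-D3(BJ)/def2-SVP in the gas phase that comes to 41.0 kcal/mol. For the step as a whole there is a -43.7 kcal/mol reaction energy in electronic energy between the separate, relaxed molecules of the two sides at B3LYP-D3(BJ)/def2-SVP in the gas phase.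

Now take the same structures to ωB97M-V/def2-TZVP. What barrier and what reaction energy come out there? The climb comes out as a barrier in electronic energy above the reactant at its lowest located minimum at ωB97M-V/def2-TZVP//B3LYP-D3(BJ)/def2-SVP in the gas phase that comes to 31.8 kcal/mol. The two sides of the step are separated by a -52.8 kcal/mol reaction energy in electronic energy between the separate, relaxed molecules of the two sides at ωB97M-V/def2-TZVP//B3LYP-D3(BJ)/def2-SVP in the gas phase. How far does that barrier stand from the one at the level of the geometry? In electronic energy in the gas phase, the change from B3LYP-D3(BJ)/def2-SVP to ωB97M-V/def2-TZVP//B3LYP-D3(BJ)/def2-SVP lowers the barrier, counted from the reactant at its lowest located minimum, by 9.2 kcal/mol.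

One more level remains. Here the saddle point stands at a barrier in electronic energy above the reactant at its lowest located minimum at ωB97X-D/6-311+G(d,p)//B3LYP-D3(BJ)/def2-SVP in the gas phase that comes to 35.6 kcal/mol. The two sides are separated by a -50.6 kcal/mol reaction energy in electronic energy between the separate, relaxed molecules of the two sides at ωB97X-D/6-311+G(d,p)//B3LYP-D3(BJ)/def2-SVP in the gas phase. The same question applies to this barrier. In electronic energy in the gas phase, the change from B3LYP-D3(BJ)/def2-SVP to ωB97X-D/6-311+G(d,p)//B3LYP-D3(BJ)/def2-SVP lowers the barrier, counted from the reactant at its lowest located minimum, by 5.3 kcal/mol.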